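In `COC(=O)[C@]1(SC)C[C@@H:9]2[CH:7]=[N:8][C@@:6]1(C)[N:1]=[N:2]2`, C6 carries a methyl group and is bonded to N8, to N1 and to the ring carbon that holds the ester and the methylthio group. C9 carries a single hydrogen and is bonded to N2, to C7 and to a methylene carbon, and that methylene links back to the ester-bearing carbon. A chemist sees a cage with three bridges between C6 and C9: the azo pair N1 and N2, the imine pair N8 and C7, and the two-carbon bridge with the ester.

The step as drawn is `COC(=O)[C@]1(SC)C[C@@H:9]2[CH:7]=[N:8][C@@:6]1(C)[N:1]=[N:2]2>>COC(=O)[C@]1(SC)C[CH:9]=[CH:7][N:8]=[C:6]1C.[N:2]#[N:1]`. As drawn, from left to right, this step is a retro-Diels-Alder loss of dinitrogen from the bicyclic adduct of an azine and an alkene. C6-N1 and N2-C9 break and the nitrogen pair leaves as `N#N`. What remains is `COC(=O)[C@]1(SC)C[CH:9]=[CH:7][N:8]=[C:6]1C`, a six-membered ring. In that ring, C9-C7 rises to a double bond, C6-N8 rises to a double bond and C7-N8 drops to a single bond.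

The forecaster expected the strength of the bonding in dinitrogen and the conjugation in the new ring to ease the cleavage. The forecaster reasoned that two bonds stretching at once would still cost energy. The forecaster expected a further price for flattening the cage. The forecaster expected the whole step to run downhill. The forecaster reasoned that the new triple bond and the gain in conjugation would outweigh the loss of two carbon-nitrogen single bonds and an azo double bond.

How high is the climb? Energies are given in electronic energy at ωB97M-V/def2-TZVP//B3LYP-D3(BJ)/def2-SVP in the gas phase, unless something else is named, and a barrier is counted from the reactant at its lowest located minimum. The calculation gives a barrier in electronic energy above the reactant at its lowest located minimum at ωB97M-V/def2-TZVP//B3LYP-D3(BJ)/def2-SVP in the gas phase that comes to 9.7 kcal/mol. The blind forecast of 28.0 kcal/mol for the barrier in electronic energy above the reactant at its lowest located minimum at ωB97M-V/def2-TZVP//B3LYP-D3(BJ)/def2-SVP in the gas phase lies 18.3 kcal/mol over the calculated value.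

One molecule goes in, so there are no separated partners to count from on this side. The path itself has its own zero, and there the calculation reports a barrier in electronic energy above the minimum at the reactant end of the path at ωB97M-V/def2-TZVP//B3LYP-D3(BJ)/def2-SVP in the gas phase that comes to 9.7 kcal/mol.

Next comes the choice of level. Keeping the structures of the saddle point and of the minima on both sides as B3LYP-D3(BJ)/def2-SVP gave them, the barrier in electronic energy above the reactant at its lowest located minimum in the gas phase is 6.1 kcal/mol at B3LYP-D3(BJ)/def2-SVP, 5.4 kcal/mol at B3LYP/6-31G(d), 5.9 kcal/mol at B3LYP-D3(BJ)/6-31G(d), 8.1 kcal/mol at M06-2X/def2-TZVP and 9.7 kcal/mol at ωB97M-V/def2-TZVP. Set against B3LYP-D3(BJ)/def2-SVP, B3LYP/6-31G(d)//B3LYP-D3(BJ)/def2-SVP moves the barrier, counted from the reactant at its lowest located minimum, by 0.7 kcal/mol, which counts as about the same, both in electronic energy in the gas phase. Next in the row, set against B3LYP-D3(BJ)/def2-SVP, B3LYP-D3(BJ)/6-31G(d)//B3LYP-D3(BJ)/def2-SVP moves the barrier, counted from the reactant at its lowest located minimum, by 0.2 kcal/mol, which counts as about the same, both in electronic energy in the gas phase. Last in the row, set against B3LYP-D3(BJ)/def2-SVP, M06-2X/def2-TZVP//B3LYP-D3(BJ)/def2-SVP raises the barrier, counted from the reactant at its lowest located minimum, by 2.0 kcal/mol, both in electronic energy in the gas phase.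

The step ends with a reaction energy of -39.4 kcal/mol in electronic energy between the minima at the two ends of the path at ωB97M-V/def2-TZVP//B3LYP-D3(BJ)/def2-SVP in the gas phase. The same path also carries a reaction energy of -37.8 kcal/mol in electronic energy between the minima at the two ends of the path at B3LYP-D3(BJ)/def2-SVP in the gas phase. The calculation also has a reaction energy of -37.5 kcal/mol in electronic energy between the separate, relaxed molecules of the two sides at ωB97M-V/def2-TZVP//B3LYP-D3(BJ)/def2-SVP in the gas phase. The blind forecast of -40.0 kcal/mol for the reaction energy in electronic energy between the separate, relaxed molecules of the two sides at ωB97M-V/def2-TZVP//B3LYP-D3(BJ)/def2-SVP in the gas phase lies 2.5 kcal/mol under the calculated value.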